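Question: what course does the step `C[CH2:1][C@H:9](C)[C:6](C)(C)[O:7]N>>C[CH2:1][C:6](C)(C)[C@H:9](C)[O:7]N` take, and how high is its barrier?

Answer: C9 carries a hydrogen, a methyl group and the ethyl group, which is attached through its methylene carbon C1. Its neighbour C6 carries two methyl groups and O7, and O7 bears the amino group. In the drawn product C1 stands on C6 and O7 stands on C9, while the methyl groups stay in place. Thus C9-C1 and C6-O7 break, C6-C1 and C9-O7 form, and the reacting atoms make a ring of four atoms at the transition state.

From these structures one would expect a single reorganisation of two sigma bonds around the two central carbons. The forecaster reasoned that this exchange would be costly, since both migrating groups would have to bridge C9 and C6 with badly directed orbitals. It reasoned that C1 would have no lone pair to ease its bridged position. The forecaster expected O7 to bridge the two carbons comfortably with its lone pairs, so C9-O7 should form ahead of C6-C1. The forecaster judged the two ends to be of comparable stability, so the transition state should sit roughly midway. The forecaster concluded that no intermediate could survive, and that the path should run as one continuous stage through a single saddle.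

What follows is electronic energy at B3LYP-D3(BJ)/def2-SVP in the gas phase wherever nothing else is named, with each barrier counted from the minimum at the reactant end of the path. For the bonds, the bond orders are of Wiberg's kind, in the IAO basis. The bonds to watch on the way up are C6-O7 and C9-C1: 26% into the stretch of the path in which the bonds change, the electronic energy at B3LYP-D3(BJ)/def2-SVP in the gas phase stands at 56.8 kcal/mol above the minimum at the reactant end of the path; C6-C1 is 2.46 Å long (bond order 0.03), C9-O7 is 2.44 Å long (0.01), C9-C1 is 1.83 Å long (0.86), C6-O7 is 2.10 Å long (0.56).

Where does the transition state lie? The transition state comes at 55% of the stretch of the path in which the bonds change. The blind forecast that the transition state would be central holds: judged by how far the bond changes have come at the transition state, 51% on average (under 40% early, over 60% late), the transition state is central; the per cent of the stretch says where it lies on the way, which is another measure.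

How high is the saddle? The calculation gives a barrier of 99.3 kcal/mol in electronic energy above the minimum at the reactant end of the path at ωB97M-V/def2-TZVP//B3LYP-D3(BJ)/def2-SVP in the gas phase. Beside it stands a barrier of 91.3 kcal/mol in electronic energy above the minimum at the reactant end of the path at B3LYP-D3(BJ)/def2-SVP in the gas phase. The blind forecast of 56.0 kcal/mol for the barrier in electronic energy above the minimum at the reactant end of the path at B3LYP-D3(BJ)/def2-SVP in the gas phase was 35.3 kcal/mol too low.

Do the bonds change together or one after the other? Along the path C9-O7 lags behind C6-O7, and along the path C9-C1 changes before C9-O7. In numbers, C6-O7 reaches half of its change at 35% of the stretch of the path in which the bonds change, and C9-O7 reaches half of its change at 69% of that stretch. The blind forecast that the path would run in one stage holds: along the path the bonds change in one stage. Turning to the two new bonds, the forecast that C9-O7 would change before C6-C1 along the path has the numbers leaning against it: they put C6-C1 ahead in bond order on the descent, though not by enough on every measure for a firm call.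

On the descent, C6-C1 and C9-O7 carry the interest: 76% into the stretch of the path in which the bonds change, the electronic energy at B3LYP-D3(BJ)/def2-SVP in the gas phase stands at 69.9 kcal/mol above the minimum at the reactant end of the path; C6-C1 is 2.07 Å long (bond order 0.71), C9-O7 is 1.95 Å long (0.59), C9-C1 is 2.37 Å long (0.07), C6-O7 is 2.45 Å long (0.02).

At 76% of that stretch the path is not yet at its end: the energy there lies 68.1 kcal/mol above the minimum at the product end of the path. The whole step has a reaction energy of 1.8 kcal/mol in electronic energy between the minima at the two ends of the path at B3LYP-D3(BJ)/def2-SVP in the gas phase.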